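`C=C[C:9]#[N+:4][O-:6].CO[C@H](C)[CH:2]=[O:7]`

Two bonds have to be made, C9-O7 and O6-C2, and the reaction as drawn is `C=C[C:9]#[N+:4][O-:6].CO[C@H](C)[CH:2]=[O:7]>>C=C[C:9]1=[N:4][O:6][C@H:2]([C@@H](C)OC)[O:7]1`. As drawn, from left to right, this step is a 1,3-dipolar cycloaddition of a nitrile oxide to a carbonyl group. The nitrile oxide `C=C[C:9]#[N+:4][O-:6]` brings the chain C9, N4, O6: C9 is triple-bonded to N4 and carries a vinyl group, N4 bears the formal positive charge, and O6, the end atom, bears the formal negative charge. The aldehyde `CO[C@H](C)[CH:2]=[O:7]` brings C2 and O7, joined by a double bond. C2 carries a hydrogen and a stereocentre, a carbon with a methoxy group, a methyl group and a hydrogen on it. O7-C2 drops to a single bond. The product `C=C[C:9]1=[N:4][O:6][C@H:2]([C@@H](C)OC)[O:7]1` has a new five-membered ring of C9, N4, O6, C2 and O7 and no formal charges. In that ring C9-N4 is a double bond, and C2, now bonded to two oxygens, is a drawn stereocentre of its own. Gas phase, electronic energies, barriers from the separated molecules; the geometries come from B3LYP-D3(BJ)/def2-SVP. This step's barrier reads 12.9 kcal/mol at B3LYP/def2-SVP and 7.2 kcal/mol at B3LYP-D3(BJ)/def2-SVP, a move by -5.7 kcal/mol. Among the 69 steps of its class computed alike the median move is -5.5 kcal/mol; between -6.5 kcal/mol and -4.8 kcal/mol lie eight of ten: this step lies inside that span. For a next step of this class computed alike, add the class's median to its barrier at B3LYP/def2-SVP and allow 1.0 kcal/mol either way for the barrier at B3LYP-D3(BJ)/def2-SVP: of the steps counted, eight of ten or more bear that out. Left as it stands, this step's 12.9 kcal/mol at B3LYP/def2-SVP lies 5.7 kcal/mol from its barrier at B3LYP-D3(BJ)/def2-SVP; adding the median gives 7.4 kcal/mol and leaves 0.2 kcal/mol: within the allowance. This step is itself among the 69 steps counted.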